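What sits on the reacting atoms? Read `COC[NH2+:5][BH3-:8].C[C:9](c1ccoc1)=[O:6]>>COC[NH:5][BH2:8].C[C@H:9](c1ccoc1)[OH:6]` from the left. N5 carries a methoxymethyl group, H5 and one further hydrogen, and it is bonded to B8, which holds H8 and two further hydrogens. As drawn, N5 has a formal plus charge and B8 a formal minus charge. In the other molecule, C9 carries a methyl group, a furan ring attached through a ring carbon, and O6 as a carbonyl oxygen.

As drawn, from left to right, this step is a transfer of two hydrogens from an amine borane to a carbonyl group.

The drawing names the bonds at stake: H5-N5 breaks, B8-H8 breaks, H5-O6 forms and H8-C9 forms, and C9-O6 drops to a single bond. None of this says what the step costs. How high is the saddle point above the separated molecules? And how much of that answer depends on the level chosen? To judge this, one must know where the structures come from: the saddle point and the minima on both sides were optimised at B3LYP-D3(BJ)/def2-SVP, and each further level below is a single point on those geometries.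

Before any energy, the convention: unless something else is named, barriers are counted from the separated molecules and given in electronic energy, in the gas phase, at B3LYP-D3(BJ)/def2-SVP. The geometry's own level assigns the step a 3.2 kcal/mol barrier at B3LYP-D3(BJ)/def2-SVP in the gas phase, in electronic energy, above the separated molecules. What separates the two sides of the step? The calculation gives a reaction energy of -14.6 kcal/mol at B3LYP-D3(BJ)/def2-SVP in the gas phase, in electronic energy, between the separate, relaxed molecules of the two sides.

Can those two numbers stand alone? A sceptic asks next about M06-2X/6-311+G(d,p). This single point brings a 7.0 kcal/mol barrier at M06-2X/6-311+G(d,p)//B3LYP-D3(BJ)/def2-SVP in the gas phase, in electronic energy, above the separated molecules. For the two sides it brings a reaction energy of -19.3 kcal/mol at M06-2X/6-311+G(d,p)//B3LYP-D3(BJ)/def2-SVP in the gas phase, in electronic energy, between the separate, relaxed molecules of the two sides. How large is the shift in the barrier? Here, in electronic energy in the gas phase, the change from B3LYP-D3(BJ)/def2-SVP to M06-2X/6-311+G(d,p)//B3LYP-D3(BJ)/def2-SVP raises the barrier, counted from the separated molecules, by 3.8 kcal/mol.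

One further check remains, with ωB97X-D/def2-TZVP. The step now carries a 9.4 kcal/mol barrier at ωB97X-D/def2-TZVP//B3LYP-D3(BJ)/def2-SVP in the gas phase, in electronic energy, above the separated molecules. Its two sides stand apart by a reaction energy of -15.8 kcal/mol at ωB97X-D/def2-TZVP//B3LYP-D3(BJ)/def2-SVP in the gas phase, in electronic energy, between the separate, relaxed molecules of the two sides. And the shift against the geometry's own level? In this last case, in electronic energy in the gas phase, the change from B3LYP-D3(BJ)/def2-SVP to ωB97X-D/def2-TZVP//B3LYP-D3(BJ)/def2-SVP raises the barrier, counted from the separated molecules, by 6.2 kcal/mol.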